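As drawn in `C[C:8]#[N+:3][C-:1](c1ccc([N+](=O)[O-])cc1)[CH:2]=[CH2:6]>>C[C:8]1=[N:3][C:1](c2ccc([N+](=O)[O-])cc2)=[CH:2][CH2:6]1`, a methyl group sits on C8 and a para-nitrophenyl group on C1, while C2 bears one hydrogen and C6 bears two. C1 also carries the vinyl group, made up of C2 and C6, and C1 is bonded to N3, which is in turn triply bonded to C8. The reactant is an open chain of five atoms running C8, N3, C1, C2, C6, with a positive formal charge on N3 and a negative formal charge on the neighbouring C1. C8 and C6 are the two ends of this chain, and in the reactant they are not bonded to each other.

The reaction joins those ends: C8-C6 forms. In the same step, C8-N3 drops to a double bond, C1-C2 rises to a double bond, and C2-C6 drops to a single bond. The formal charges on N3 and C1 are gone at the end of the reaction. The product is a neutral five-membered ring with one nitrogen atom in it and two double bonds, one between carbon and nitrogen and one between two carbons. The methylene group of the ring stands between those two double bonds.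

As drawn, this reaction is a 1,5-electrocyclisation of a C-vinyl nitrile ylide; a card (the numbers of one class's reactions, counted together) of that class is counted over 42 such reactions that we have computed ourselves; these reactions all start from a C-vinyl nitrile ylide with methyl on the nitrile carbon and a second group on the carbanion carbon. At ωB97M-V/def2-TZVP//B3LYP-D3(BJ)/def2-SVP in the gas phase, all energies are electronic; a barrier counts from the minimum at the reactant end of the path. 8.9 kcal/mol is the card's median barrier, and 7.8 kcal/mol to 9.3 kcal/mol holds eight of ten of its barriers. The card checks itself: one member is left out and estimated by the median of the rest, and so each in turn; the mean miss is 0.4 kcal/mol, and 98% of the members are met within two kcal/mol. This reaction's own estimate, made without it, is 8.9 kcal/mol. This reaction's own calculation finds a barrier of 8.9 kcal/mol. This reaction's barrier falls inside the span of eight of ten of the card's barriers. The estimate meets the calculated barrier to the tenth; the card's mean error is 0.4 kcal/mol. At the saddle point, eight of ten of the card's reactions show C8-C6 at 2.41 Å to 2.47 Å; estimate 2.43 Å, calculation 2.41 Å.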